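A: Look at the drawing first: `O=C[C@]1(Br)C[C@H:1]2[CH:3]=[CH:2][C@@H:4]1[C:7](=O)[O:6]2>>O=[C:7]=[O:6].O=C[C@]1(Br)C[CH:1]=[CH:3][CH:2]=[CH:4]1`. C4 carries the lactone carbonyl carbon C7 and stands next to the ring carbon with the bromine and the formyl group. C1 carries the lactone oxygen O6 and has a methylene group as its neighbour. Between them lies the double bond C2-C3.

B: And the bonds that change?

A: C4-C7 and C1-O6 break, and carbon dioxide leaves. O6-C7 rises to a double bond. C2-C3 drops to a single bond, while C4-C2 and C3-C1 rise to double bonds. The ring left behind has six members and two double bonds. The step drawn here, read from left to right, is a retro-Diels-Alder loss of carbon dioxide from the bicyclic adduct of a 2-pyrone and an alkene.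

B: What would one have said from the structures alone, before any energy?

A: The forecaster reasoned that six electrons move in a ring, so the step should be allowed. The forecaster thought the bromine and the formyl group would raise the barrier a little. It argued that the bridged framework and the strong double bonds of carbon dioxide should make the reaction clearly downhill.

B: How high is the climb in the calculation?

A: For the energies, here the level is ωB97M-V/def2-TZVP//B3LYP-D3(BJ)/def2-SVP in the gas phase, energies are told in electronic energy and a barrier is measured from the reactant at its lowest located minimum, save where something else is named. The saddle point comes with a 37.1 kcal/mol barrier at ωB97M-V/def2-TZVP//B3LYP-D3(BJ)/def2-SVP in the gas phase, in electronic energy, above the reactant at its lowest located minimum. The blind forecast of 31.0 kcal/mol for the barrier in electronic energy above the reactant at its lowest located minimum at ωB97M-V/def2-TZVP//B3LYP-D3(BJ)/def2-SVP in the gas phase turned out 6.1 kcal/mol too low.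

B: Does that number depend on the method? Keep the structures and change the level.

A: One set of structures, the saddle point and the minima on both sides as optimised at B3LYP-D3(BJ)/def2-SVP, gives a barrier in electronic energy above the reactant at its lowest located minimum in the gas phase of 30.0 kcal/mol at B3LYP-D3(BJ)/def2-SVP, 35.5 kcal/mol at PBE0-D3(BJ)/def2-SVP, 33.9 kcal/mol at PBE0-D3(BJ)/def2-TZVP, 37.4 kcal/mol at ωB97X-D/def2-SVP and 37.1 kcal/mol at ωB97M-V/def2-TZVP.

B: Take the level of the geometries as the reference. What does each change do?

A: In one comparison, in electronic energy in the gas phase, the change from B3LYP-D3(BJ)/def2-SVP to PBE0-D3(BJ)/def2-SVP//B3LYP-D3(BJ)/def2-SVP raises the barrier, counted from the reactant at its lowest located minimum, by 5.5 kcal/mol. In a second, in electronic energy in the gas phase, the change from B3LYP-D3(BJ)/def2-SVP to PBE0-D3(BJ)/def2-TZVP//B3LYP-D3(BJ)/def2-SVP raises the barrier, counted from the reactant at its lowest located minimum, by 3.9 kcal/mol. In a third, in electronic energy in the gas phase, the change from B3LYP-D3(BJ)/def2-SVP to ωB97X-D/def2-SVP//B3LYP-D3(BJ)/def2-SVP raises the barrier, counted from the reactant at its lowest located minimum, by 7.4 kcal/mol.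

B: And a continuum around the molecule?

A: Two continuum models were tried for each of two solvents. For one solvent, going from the gas phase to a conductor-like polarizable continuum model of acetonitrile at B3LYP-D3(BJ)/def2-SVP, in electronic energy, lowers the barrier, counted from the reactant at its lowest located minimum, by 2.1 kcal/mol. In the same solvent, going from the gas phase to the SMD (solvation model based on density) continuum model of acetonitrile at B3LYP-D3(BJ)/def2-SVP, in electronic energy, lowers the barrier, counted from the reactant at its lowest located minimum, by 2.0 kcal/mol.

B: And the other solvent?

A: Here, going from the gas phase to a conductor-like polarizable continuum model of toluene at B3LYP-D3(BJ)/def2-SVP, in electronic energy, lowers the barrier, counted from the reactant at its lowest located minimum, by 1.1 kcal/mol. With the second model, going from the gas phase to the SMD (solvation model based on density) continuum model of toluene at B3LYP-D3(BJ)/def2-SVP, in electronic energy, moves the barrier, counted from the reactant at its lowest located minimum, by 1.0 kcal/mol: the two values count as about the same.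

B: Where does the step lead?

A: The step ends at a -8.9 kcal/mol reaction energy at ωB97M-V/def2-TZVP//B3LYP-D3(BJ)/def2-SVP in the gas phase, in electronic energy, between the minima at the two ends of the path. The calculation also has a -13.7 kcal/mol reaction energy at B3LYP-D3(BJ)/def2-SVP in the gas phase, in electronic energy, between the minima at the two ends of the path. The reaction comes to a -5.7 kcal/mol reaction energy at ωB97M-V/def2-TZVP//B3LYP-D3(BJ)/def2-SVP in the gas phase, in electronic energy, between the separate, relaxed molecules of the two sides. The blind forecast of -12.0 kcal/mol for the reaction energy in electronic energy between the separate, relaxed molecules of the two sides at ωB97M-V/def2-TZVP//B3LYP-D3(BJ)/def2-SVP in the gas phase turned out 6.3 kcal/mol too low.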